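Question: which bonds change when this aldehyde splits into two molecules, and what barrier does the calculation give for the step? In the drawing of `C[C:9](C)([CH:1]=O)[CH2:4][O:8]N>>C[C:9](C)=[CH2:4].N[O:8][CH:1]=O`, C9 is a quaternary carbon bearing two methyl groups, the formyl carbon C1 and the methylene carbon C4, while C4 carries O8, which in turn bears an amino group. A carbon-oxygen bond forms, a carbon-carbon bond breaks, a carbon-oxygen bond breaks and a carbon-carbon single bond becomes a double bond: this step and the other members of its class, steps that start from one molecule, taken from two public data sets and computed anew, share this pattern of bonds. For the class it counts which bonds change and which of them share an atom, nothing else in the molecule; no member has more than 10 non-hydrogen atoms. The reactant `C[C:9](C)([CH:1]=O)[CH2:4][O:8]N` is one open chain, and its four reacting atoms lie in the sequence C1, C9, C4, O8. C1 holds one hydrogen and a doubly bonded oxygen, and O8 links C4 to the nitrogen. The new bond C1-O8 joins the two ends of that chain. C9-C1 breaks, C4-O8 breaks, and C9-C4 rises to a double bond. At the saddle point the reacting atoms form a ring of four atoms. One molecule gives two: isobutene `[CH2:4]=[C:9](C)C`, with C9 and its two methyl groups at one end of the new double bond and C4 as a methylene end, and `N[O:8][CH:1]=O`, the formate ester of hydroxylamine, in which C1 now bears O8. On geometries from B3LYP-D3(BJ)/def2-SVP throughout: electronic energies in the gas phase, with barriers from the minimum at the reactant end of the path. +0.1 kcal/mol: by so much this step's barrier moves from B3LYP/def2-SVP, 54.5 kcal/mol, to B3LYP-D3(BJ)/def2-SVP, 54.6 kcal/mol. Among the 343 steps of its class computed alike the median move is -0.1 kcal/mol; between -0.8 kcal/mol and +0.4 kcal/mol lie eight of ten: this step lies inside that span. A small median move, -0.1 kcal/mol: the allowance is what to mind; for a next step computed alike expect the barrier at B3LYP-D3(BJ)/def2-SVP within 0.7 kcal/mol of its barrier at B3LYP/def2-SVP plus the class's median: the sum lay that near in eight of ten or more of the steps counted. On this step itself the barrier at B3LYP/def2-SVP lies 0.1 kcal/mol from the one at B3LYP-D3(BJ)/def2-SVP; the median added brings it to 54.4 kcal/mol, 0.2 kcal/mol away: within the allowance; here the barrier at B3LYP/def2-SVP taken as it is lies nearer than the sum. This step belongs to the 343 steps counted.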